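`O=CC[C@:4]1([Cl:8])[N:2]=[N:3]1`

With C4-N2 and C4-N3 as the bonds to be broken in `O=CC[C@:4]1([Cl:8])[N:2]=[N:3]1>>O=CC[C:4][Cl:8].[N:2]#[N:3]`, what is this step, and what barrier does it have? The step drawn here, read from left to right, is a loss of dinitrogen from a diazirine to a carbene. The reactant, `O=CC[C@:4]1([Cl:8])[N:2]=[N:3]1`, is a three-membered ring of C4, N2 and N3, with a double bond between the two nitrogens. Outside the ring, C4 bears Cl8 and a two-carbon chain: a methylene group that ends in an aldehyde group. C4-N2 and C4-N3 each break, and the drawing shows no bond forming. Two products separate: `[N:2]#[N:3]`, in which N2 and N3 share a triple bond, and `O=CC[C:4][Cl:8]`, in which C4 bears Cl8 and the chain and nothing else.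
On geometries from B3LYP-D3(BJ)/def2-SVP throughout: electronic energies in the gas phase, with barriers from the reactant at its lowest located minimum. This step's barrier reads 36.1 kcal/mol at M06-2X/def2-TZVP and 34.0 kcal/mol at ωB97M-V/def2-TZVP, a move by -2.1 kcal/mol. Among the 57 steps of its class computed alike the median move is -2.1 kcal/mol; between -2.4 kcal/mol and -1.8 kcal/mol lie eight of ten: this step lies inside that span. The barrier at ωB97M-V/def2-TZVP of a next step computed alike is estimated by its barrier at M06-2X/def2-TZVP with the class's median added, give or take 0.3 kcal/mol: the sum lay that near in eight of ten or more of the steps counted. With nothing added this step's barriers at M06-2X/def2-TZVP and at ωB97M-V/def2-TZVP lie 2.1 kcal/mol apart; the class's median added gives a sum of 34.0 kcal/mol, 0.0 kcal/mol away: within the allowance. This step is one of the 57 steps counted.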